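`CC[O:6][C@@:8]1(COC(C)(C)C)[N:4]=[N:2]1`

The exam question asks us to take one step from its drawn structures through its transition state to its barrier and its end point.

Do the two ring bonds on C8 stand at equal lengths at the transition state?

The step as drawn is `CC[O:6][C@@:8]1(COC(C)(C)C)[N:4]=[N:2]1>>CC[O:6][C:8]COC(C)(C)C.[N:4]#[N:2]`. As drawn, from left to right, this step is a loss of dinitrogen from a diazirine to a carbene.

Start with the left side. C8, N4 and N2 make up a three-membered ring, and N4 and N2 are joined by a double bond. Each nitrogen is bound to C8 and to the other nitrogen, and to nothing else. C8 is the one carbon of the ring, and it carries two groups outside it: an ethoxy group, bound through O6, and a methylene group that leads through an ether oxygen to a tert-butyl group. The reacting carbon therefore has an oxygen directly on it on one side and a carbon on the other.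

On the right side, C8 is drawn bound to O6 and to the methylene carbon, with no formal charge. N4 and N2 stand as a molecule of their own, joined by a triple bond. Two bonds break, C8-N4 and C8-N2, and none forms. The ethyl and tert-butyl ends are drawn alike on both sides.

The drawing leaves three questions open. How far have the two ring bonds come apart at the transition state? What is happening between the nitrogens and on the ethoxy side there? What charge does C8 carry?

The charges are IAO charges and the bond orders are of Wiberg's kind, in the IAO basis, at B3LYP-D3(BJ)/def2-SVP. The optimised ring has C8-N4 at 1.46 Å at the reactant end of the path and C8-N2 at 1.46 Å. Now the opening question: C8-N4 at the transition state, 2.00 Å, is longer than C8-N2, 1.72 Å. In bond order, the bond order of C8-N2 at the transition state, 0.67, is larger than that of C8-N4, 0.51. C8-N4 has covered 46% of the way to its product bond order at the transition state, and C8-N2 has covered 29% of the way to its product bond order.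

Where does this point lie between reactant and product? The two breaking bonds have made 37% of their change in bond order on average, and the transition state is early. Does the path pass through separate stages? Along the path the bonds change in one stage.

Between the two nitrogens the calculation finds N4-N2 with a bond order of 2.34 at the transition state, and on the ethoxy side stands O6-C8 with a bond order of 1.27. For the ring carbon, the calculation has C8 with a charge of 0.33 e at the reactant end of the path and C8 with a charge of 0.15 e at the transition state.

Now the energy. The level is PBE0-D3(BJ)/def2-TZVP//B3LYP-D3(BJ)/def2-SVP in the gas phase and the energies are given in electronic energy, unless something else is named; a barrier is counted from the minimum at the reactant end of the path. How high is the climb from the ring compound? The calculation gives a 27.9 kcal/mol barrier above the minimum at the reactant end of the path, in electronic energy at PBE0-D3(BJ)/def2-TZVP//B3LYP-D3(BJ)/def2-SVP in the gas phase. And where does the step end? It closes with a reaction energy between the minima at the two ends of the path, in electronic energy at PBE0-D3(BJ)/def2-TZVP//B3LYP-D3(BJ)/def2-SVP in the gas phase that comes to 5.3 kcal/mol. This step's reaction energy is better taken from ωB97M-V/def2-TZVP, which on the same geometries gives -2.6 kcal/mol. In electronic energy the step is therefore downhill, not uphill.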